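In `CN(C)C[CH:1](O)[OH:3]>>CN(C)C[C:1](O)=[O:3].[H][H]` the bond to be made is H3-H1, and the bonds to be broken are C1-H1 and O3-H3. The class of this step gathers steps that start from one molecule, drawn from two public data sets and recomputed alike, in each of which, as here, a hydrogen-hydrogen bond forms, a carbon-hydrogen bond breaks, a hydrogen-oxygen bond breaks and a carbon-oxygen single bond becomes a double bond. The sorting looks at the changing bonds and at which of them share an atom, at nothing beyond in the molecule; the members hold up to 9 non-hydrogen atoms. The reactant `CN(C)CC(O)O` is a geminal diol. Its labelled form `CN(C)C[CH:1](O)[OH:3]` places the reacting atoms at one end of the molecule. C1 carries four substituents: the hydrogen H1, the oxygen O3 with its hydrogen H3, a second hydroxyl group and a methylene carbon. That methylene carbon leads to a tertiary amine nitrogen with two methyl groups. H1 and H3 start on the two ends of the C1-O3 bond, which is single as drawn. All the species are neutral as drawn, with no formal charge on any atom. One molecule goes in and two come out. At the saddle point C1, O3, H3 and H1 form a ring of four atoms. C1-O3 rises to a double bond in the same step. The products are `CN(C)C[C:1](=[O:3])O`, a carboxylic acid with its dimethylamino group on the carbon next to C1, and `[H][H]`, molecular hydrogen. New in the acid is the carbonyl group: C1 now bears O3 by a double bond, the hydroxyl group and the methylene carbon, and O3 bears no hydrogen. The geometries come from B3LYP-D3(BJ)/def2-SVP; the barriers, electronic energies in the gas phase, count from the minimum at the reactant end of the path. This step's barrier reads 75.9 kcal/mol at M06-2X/def2-TZVP and 73.4 kcal/mol at ωB97M-V/def2-TZVP, a move by -2.5 kcal/mol. Of its class 106 steps are computed alike: for them that move has a median of -1.8 kcal/mol, and eight of ten lie between -2.7 kcal/mol and -1.4 kcal/mol: this step lies inside that span. What carries over to a next step computed alike is the barrier at M06-2X/def2-TZVP plus the class's median, with an allowance of 0.9 kcal/mol, as an estimate of the barrier at ωB97M-V/def2-TZVP: eight of ten or more of the counted steps lay inside. Taken as it is, this step's barrier at M06-2X/def2-TZVP misses the one at ωB97M-V/def2-TZVP by 2.5 kcal/mol; with the median added the sum reads 74.1 kcal/mol and misses by 0.7 kcal/mol: within the allowance. This step is itself among the 106 steps counted.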